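I begin with the drawing. The step is `COC(=O)[C:7](=[CH2:3])/[CH:9]=[CH:8]/COC/[CH:1]=[CH:2]/Cl>>COC(=O)[C:7]1=[CH:9][C@H:8]2COC[C@@H:1]2[C@@H:2](Cl)[CH2:3]1`. C7 carries the ester group and is double-bonded to C3, a methylene end. C7 is also joined to C9, and C9 is double-bonded to C8. A tether of a methylene, an oxygen and a second methylene links C8 to C1. C1 is double-bonded to C2, and C2 carries the chlorine.

Now I compare the two sides. Two bonds form: C3-C2 and C8-C1. C7-C9 rises to a double bond. C3-C7, C9-C8 and C2-C1 each drop to a single bond. The product has a six-membered carbon ring fused to a five-membered ring that holds the oxygen. I am settled on that reading.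

The step drawn here, read from left to right, is an intramolecular Diels-Alder reaction.

I fix the geometry next. The saddle point and the minima on both sides were optimised at B3LYP-D3(BJ)/def2-SVP. At the saddle point the ring fusion is trans. Every other level is a single point on those geometries. I have three questions. What does each other level do to the barrier? How high is the barrier at each level? What reaction energy does each level give?

What follows is electronic energy at B3LYP-D3(BJ)/def2-SVP in the gas phase wherever nothing else is named, with each barrier counted from the reactant at its lowest located minimum.

I take the shifts one level at a time. I start with a level that keeps the basis set and changes the functional.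

Going from B3LYP-D3(BJ)/def2-SVP to PBE0-D3(BJ)/def2-SVP//B3LYP-D3(BJ)/def2-SVP, in electronic energy in the gas phase, lowers the barrier, counted from the reactant at its lowest located minimum, by 2.3 kcal/mol.

I keep that basis set for one more functional.

Going from B3LYP-D3(BJ)/def2-SVP to ωB97X-D/def2-SVP//B3LYP-D3(BJ)/def2-SVP, in electronic energy in the gas phase, raises the barrier, counted from the reactant at its lowest located minimum, by 4.8 kcal/mol.

Now I change the functional and the basis set together.

Going from B3LYP-D3(BJ)/def2-SVP to ωB97M-V/def2-TZVP//B3LYP-D3(BJ)/def2-SVP, in electronic energy in the gas phase, raises the barrier, counted from the reactant at its lowest located minimum, by 5.2 kcal/mol.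

Two levels remain. They share a functional, and I take them one basis set after the other.

Going from B3LYP-D3(BJ)/def2-SVP to M06-2X/6-31G(d)//B3LYP-D3(BJ)/def2-SVP, in electronic energy in the gas phase, raises the barrier, counted from the reactant at its lowest located minimum, by 3.4 kcal/mol.

Going from B3LYP-D3(BJ)/def2-SVP to M06-2X/6-311+G(d,p)//B3LYP-D3(BJ)/def2-SVP, in electronic energy in the gas phase, raises the barrier, counted from the reactant at its lowest located minimum, by 4.0 kcal/mol.

Now I want the barriers themselves, in the same order. I begin from the level of the geometry. The saddle point carries a barrier of 22.3 kcal/mol in electronic energy above the reactant at its lowest located minimum at B3LYP-D3(BJ)/def2-SVP in the gas phase. The next entry is a barrier of 20.0 kcal/mol in electronic energy above the reactant at its lowest located minimum at PBE0-D3(BJ)/def2-SVP//B3LYP-D3(BJ)/def2-SVP in the gas phase. Then comes a barrier of 27.1 kcal/mol in electronic energy above the reactant at its lowest located minimum at ωB97X-D/def2-SVP//B3LYP-D3(BJ)/def2-SVP in the gas phase. After it stands a barrier of 27.5 kcal/mol in electronic energy above the reactant at its lowest located minimum at ωB97M-V/def2-TZVP//B3LYP-D3(BJ)/def2-SVP in the gas phase. The shared functional brings a barrier of 25.7 kcal/mol in electronic energy above the reactant at its lowest located minimum at M06-2X/6-31G(d)//B3LYP-D3(BJ)/def2-SVP in the gas phase. Its second basis set brings a barrier of 26.3 kcal/mol in electronic energy above the reactant at its lowest located minimum at M06-2X/6-311+G(d,p)//B3LYP-D3(BJ)/def2-SVP in the gas phase.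

The reaction energies are my last question. I keep the same order. The step starts with a reaction energy in electronic energy between the separate, relaxed molecules of the two sides at B3LYP-D3(BJ)/def2-SVP in the gas phase that comes to -37.2 kcal/mol. Next I write down a reaction energy in electronic energy between the separate, relaxed molecules of the two sides at PBE0-D3(BJ)/def2-SVP//B3LYP-D3(BJ)/def2-SVP in the gas phase that comes to -48.0 kcal/mol. Then I have a reaction energy in electronic energy between the separate, relaxed molecules of the two sides at ωB97X-D/def2-SVP//B3LYP-D3(BJ)/def2-SVP in the gas phase that comes to -44.7 kcal/mol. After that I note a reaction energy in electronic energy between the separate, relaxed molecules of the two sides at ωB97M-V/def2-TZVP//B3LYP-D3(BJ)/def2-SVP in the gas phase that comes to -40.2 kcal/mol. The shared functional brings a reaction energy in electronic energy between the separate, relaxed molecules of the two sides at M06-2X/6-31G(d)//B3LYP-D3(BJ)/def2-SVP in the gas phase that comes to -42.0 kcal/mol. Its second basis set brings a reaction energy in electronic energy between the separate, relaxed molecules of the two sides at M06-2X/6-311+G(d,p)//B3LYP-D3(BJ)/def2-SVP in the gas phase that comes to -39.0 kcal/mol.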